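`C1C[N+:4]([O-:8])=[CH:1]C1.C/[CH:2]=[CH:6]/C(F)(F)F>>C[C@@H:2]1[C@H:1]2CCC[N:4]2[O:8][C@H:6]1C(F)(F)F`

`C1C[N+:4]([O-:8])=[CH:1]C1.C/[CH:2]=[CH:6]/C>>C[C@@H:2]1[C@H:1]2CCC[N:4]2[O:8][C@H:6]1C`

Each of the two reactions drawn here, read from left to right, is a 1,3-dipolar cycloaddition of a nitrone to an alkene.

Single change between the two: the group on C6. The trifluoromethyl member carries a trifluoromethyl group there, the methyl member a methyl group, and every other atom in the drawings is shared. The nitrone is the same molecule in both: a five-membered ring of N4, C1 and three methylene carbons, with a double bond between N4 and C1, a formal positive charge on N4, and O8 on N4 with a formal negative charge. The other partner is an open-chain alkene with its double bond at C2-C6, and C2 carries a methyl group in both members.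

Bond changes, the same for both members: two bonds form, C1-C2 and O8-C6. Nothing breaks as drawn. C1-N4 drops to a single bond, and so does C2-C6. Location of the changed group, for my own reference: directly on C6, a reacting atom, the alkene end that bonds to O8. The products are fused bicycles. A new five-membered ring of C1, C2, C6, O8 and N4 shares the C1-N4 bond with the original ring, and both formal charges are gone. Each product has drawn stereocentres at C1, C2 and C6, with the methyl group on C2 and the varied group on C6.

Both members' barriers are counted from the separated molecules; the geometries come from the gas phase for both media; electronic energy and the level B3LYP-D3(BJ)/def2-SVP apply to every barrier here; no lower barrier is named where the two lie within 1.0 kcal/mol.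

For the trifluoromethyl member the barrier in the gas phase is 6.5 kcal/mol, for the methyl member it is 10.7 kcal/mol: the two lie 4.2 kcal/mol apart, and the trifluoromethyl member has the lower barrier.

In a conductor-like polarizable continuum model of acetonitrile the barrier is 9.9 kcal/mol for the trifluoromethyl member and 13.8 kcal/mol for the methyl member, a gap of 3.9 kcal/mol with the trifluoromethyl member as the lower.

The change from the gas phase to the conductor-like model of acetonitrile moves the trifluoromethyl member's barrier by +3.4 kcal/mol and the methyl member's by +3.1 kcal/mol; taken as the methyl member's barrier less the trifluoromethyl member's, the gap is +4.2 kcal/mol in the gas phase and +3.9 kcal/mol in the conductor-like model of acetonitrile, a move of 0.3 kcal/mol.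

For the 348 pairs counted in this class, which 443 reactions make up, by size, the median move is 3.1 kcal/mol for a barrier and 0.5 kcal/mol for a gap, and eight gaps of ten move by 1.0 kcal/mol or less; 252 of the pairs have a gap that is called in the gas phase: in the conductor-like model of acetonitrile the order is kept in 222 of these, turned round in 2 and too close to call in 28; the class's count takes in this pair too.

As for a further pair of this class, what the gap is in the gas phase serves as the estimate in the conductor-like model of acetonitrile, and eight of ten stay within 1.0 kcal/mol of that; against a gap's 0.5 kcal/mol, a barrier's own median move is 3.1 kcal/mol: twice as much or more; the 1.0 kcal/mol comes from the spread of the gaps' moves and says nothing of the error of the continuum model.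

Here the gap moves by 0.3 kcal/mol, which is within the allowance of 1.0 kcal/mol; the trifluoromethyl member has the lower barrier in the gas phase and in the conductor-like model of acetonitrile alike: the order holds.

How often such an estimate holds was counted on some computed cases of the class; for further cases it may hold less often.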